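Look at this step with me: `c1ccc2C[C@H](C[N:6]([C@@H](C)c3ncccc3C)CCCCN)NCc2c1.C[CH2:2][Br:9]>>Cc1cccnc1[C@H](C)[N@+:6](CCCCN)(C[C@H]1Cc2ccccc2CN1)[CH2:2]C.[Br-:9]`. What did the forecaster think first on seeing these structures? The forecaster thought of charge. Two neutral partners should give a cation and a bromide anion, and nothing around them would take up that separating charge. The forecaster concluded that the barrier should be high.

What would push it up further? The forecaster reasoned that N6 would be hard to bring in with its three large groups. It expected the methyl group on C2 to add a further cost. These costs should raise the barrier and should keep N6-C2 somewhat long.

And what would pull it down? The forecaster argued that the alkyl groups would make N6 electron rich. It thought that so large a molecule could spread the new charge internally. The two other amine groups might also reach toward the departing bromide, and that should lower the barrier appreciably. The forecaster weighed these effects and named one figure for the barrier. It expected C2-Br9 to be stretched well past its normal length. It expected N6-C2 to be nearly formed but long.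

Now to what is drawn. As drawn, the step is a halide displacement at carbon by a tertiary amine. N6-C2 forms and C2-Br9 breaks. In the product N6 carries four carbon groups and a positive charge.

How high does the barrier lie? Gas-phase electronic energy is meant, measured from the two partners' complex, unless noted. The source of energies and coordinates is a neural network potential, OrbMol v2. The calculation arrives at a barrier of 29.9 kcal/mol. The blind guess of 27.0 kcal/mol for the barrier was 2.9 kcal/mol too low. The barrier belongs to one initial conformer.

Now for the saddle point itself. GFN2-xTB supplied charges and Wiberg bond orders. The geometry around C2 shows an angle N6-C2-Br9 of 157° at the saddle point. How much bonding do you find in that picture? You read a bond order of 0.31 for N6-C2 at the saddle point beside a bond order of 0.54 for C2-Br9.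

What about the length of the new bond? The optimised structures give an N6-C2 distance of 1.53 Å at the path's product end. Beside it stands N6-C2 at 2.09 Å at the saddle point. The guess of 2.05 Å for N6-C2 ended up 0.04 Å too short.

And the bond to bromine? The computation gives C2-Br9 measuring 1.96 Å in the path's first minimum. Against that stands C2-Br9 at 2.53 Å in the transition structure. The forecast of 2.52 Å for C2-Br9 came out 0.01 Å too short. The potential mimics ωB97M-V with def2-TZVPD.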